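What could the forecaster see? The structures of the step, the bonds that change, the level and the medium, and what was asked. No number of the calculation. I keep these notes in that same order, structures before anything else.

The step as drawn: `C[c:6]1[n:9][n:8][cH:7][n:4][n:3]1.N#CC[CH:11]=[CH2:5]>>C[C@@:6]12[N:9]=[N:8][C@@H:7]([N:4]=[N:3]1)[C@H:11](CC#N)[CH2:5]2`.

The step drawn here, read from left to right, is a Diels-Alder reaction of an azine with an alkene.

Partner A is `C[c:6]1[n:9][n:8][cH:7][n:4][n:3]1`, which bears N3, N4, C6, C7, N8 and N9, and partner B is `[CH2:5]=[CH:11]CC#N`, which bears C5 and C11.

Reading the drawing: partner A is a six-membered ring with four nitrogens, running C6, N9, N8, C7, N4, N3 and back to C6. C6 carries the methyl group and C7 carries a hydrogen, and the two carbons sit opposite each other in the ring. In partner B, C5 is the methylene end of the alkene, and C11 carries a methylene group that bears the cyano group.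

Two bonds form: C6-C5 and C7-C11. C5-C11 drops to a single bond. N3-N4 and N9-N8 rise to double bonds, and the four carbon-nitrogen bonds of the ring drop to single bonds. The product is bicyclic, with C6 and C7 as bridgeheads joined by three bridges: N9-N8, N3-N4 and C5-C11.

The forecaster reasoned that partner A would be a strong acceptor. It reasoned that the barrier would depend mainly on the donor ability of the alkene in partner B. It thought the cyano group would weaken that ability slightly. The methyl group on C6 should also get in the way a little at the carbon that bonds to C5. The forecaster concluded that the free-energy barrier should include the cost of bringing two molecules together.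

For the geometry, the forecaster expected C6-C5 to be the shorter of the two forming bonds at the transition state and C7-C11 the longer. It reasoned that C5 would be the more open carbon and that C7 with its hydrogen would be the better acceptor site. The forecaster judged that both distances would stay well above the final bond lengths. It assumed that the ring of partner A would still keep most of its original character. The forecaster concluded that the transition state would be early.

Now the energy. For the conventions, barriers are counted from the separated molecules; unless something else is named they are given in free energy (low modes after Grimme, 1 M), in the gas phase, at ωB97M-V/def2-TZVP//B3LYP-D3(BJ)/def2-SVP.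

The saddle point of the step has a single imaginary frequency of 443i cm-1. The calculation starts from a barrier in electronic energy above the separated molecules at B3LYP-D3(BJ)/def2-SVP in the gas phase that comes to 11.0 kcal/mol. Level by level, the barrier in free energy (low modes after Grimme, 1 M) above the separated molecules in the gas phase, always with the saddle point and the minima on both sides as optimised at B3LYP-D3(BJ)/def2-SVP, comes to 25.0 kcal/mol at B3LYP-D3(BJ)/def2-SVP, 28.3 kcal/mol at B3LYP-D3(BJ)/def2-TZVP, 24.7 kcal/mol at M06-2X/6-31G(d), 28.7 kcal/mol at ωB97X-D/6-311+G(d,p) and 29.1 kcal/mol at ωB97M-V/def2-TZVP. The blind forecast of 24.0 kcal/mol for the barrier in free energy (low modes after Grimme, 1 M) above the separated molecules at ωB97M-V/def2-TZVP//B3LYP-D3(BJ)/def2-SVP in the gas phase was 5.1 kcal/mol too low.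

For the step as a whole the calculation arrives at a -8.5 kcal/mol reaction energy in free energy (low modes after Grimme, 1 M) between the separate, relaxed molecules of the two sides at ωB97M-V/def2-TZVP//B3LYP-D3(BJ)/def2-SVP in the gas phase.

The cost of reshaping the two molecules is the next question. Here the electronic distortion energy of partner A at B3LYP-D3(BJ)/def2-SVP in the gas phase, 19.5 kcal/mol, is larger than that of partner B, 10.5 kcal/mol. Set against this distortion stands an electronic interaction energy of -19.1 kcal/mol between the two distorted partners at the transition state at B3LYP-D3(BJ)/def2-SVP in the gas phase.

Next, the geometry of the saddle point. The optimised structure has C6-C5 measuring 2.14 Å at the transition state. The forecast of 2.20 Å for C6-C5 was 0.06 Å too long, which counts as a hit. The other forming pair has C7-C11 measuring 2.15 Å. The forecast of 2.42 Å for C7-C11 was 0.27 Å too long. At the product end of the path the pairs arrive at C6-C5 measuring 1.56 Å at the product end of the path and C7-C11 measuring 1.56 Å.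

That leaves the question of how far the bonds have come. Here bond orders are Wiberg bond orders in the IAO basis and charges are IAO charges, at B3LYP-D3(BJ)/def2-SVP. The forming bonds carry a C6-C5 bond order of 0.37 at the transition state and a C7-C11 bond order of 0.36. In the same structure the nitrogen pairs carry an N3-N4 bond order of 1.61 and an N9-N8 bond order of 1.60, and the old alkene has a C5-C11 bond order of 1.50. On average the two forming bonds stand at 39% of their change in bond order. The blind forecast that the transition state would be early holds: the saddle point is early.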